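Start with the bonds in `C[C:6](=[O:7])[C-:5](C)[N+:4]#[C:8]c1ccoc1>>C[c:6]1[o:7][c:8](-c2ccoc2)[n:4][c:5]1C`: C8-O7 has to form, and the drawing has no bond breaking outright. The remaining changes are reorganisation along the chain: C6-O7 drops to a single bond, C5-C6 gains double-bond character, and C8-N4 goes from the triple bond on the left to a ring bond on the right.

The step drawn here, read from left to right, is a ring closure of a C-acyl nitrile ylide to an oxazole.

What sits on the reacting atoms? C6 carries a methyl group and the carbonyl oxygen O7. C5 carries the other methyl group and the formal negative charge, N4 has the formal positive charge, and C8 carries the furan ring. The new ring in the product has five atoms.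

For the bookkeeping, the charges are IAO charges and the bond orders are of Wiberg's kind, in the IAO basis, at B3LYP-D3(BJ)/def2-SVP. Questions to keep open: how close are O7 and C8 at the saddle point, how far have the other three bonds moved by then, and does charge shift at the two ends of the new bond? After that, how high is the climb, and where does the step end?

The saddle point, with a single imaginary frequency of 144i cm-1, has C8-O7 at 2.46 Å at the transition state and a C8-O7 bond order of 0.17. For scale, the path ends with C8-O7 at 1.36 Å at the product end of the path. C8-O7 has covered 10% of the way to its product bond order at the transition state. And the three bonds in the chain? The optimised structure has a C6-O7 bond order of 1.63, a C5-C6 bond order of 1.19 and a C8-N4 bond order of 2.12. This is an early transition state.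

Now the charges at the two ends of the new bond. Take C8: the path starts with C8 with a charge of 0.02 e at the reactant end of the path and reaches C8 with a charge of 0.16 e at the transition state. For O7, the same comparison puts O7 with a charge of -0.45 e at the reactant end of the path beside O7 with a charge of -0.48 e at the transition state.

Now the climb. Unless the sentence names something else, read every energy as electronic energy at ωB97M-V/def2-TZVP on geometries from B3LYP-D3(BJ)/def2-SVP in the gas phase and every barrier as measured from the reactant at its lowest located minimum. The calculation puts this step at a 5.7 kcal/mol barrier in electronic energy above the reactant at its lowest located minimum at ωB97M-V/def2-TZVP//B3LYP-D3(BJ)/def2-SVP in the gas phase. The step ends with a reaction energy that comes to -48.9 kcal/mol in electronic energy between the reactant and the product, each at its lowest located minimum at ωB97M-V/def2-TZVP//B3LYP-D3(BJ)/def2-SVP in the gas phase.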